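Could you walk me through which bonds change in this step, and where along its path the saddle point lies?

Start with the bonds that have to be made and broken, and keep the reaction as drawn in view: `N#Cc1cccc([C:8](=[O:9])[SiH3:4])c1>>N#Cc1cccc([C:8][O:9][SiH3:4])c1`. Si4-O9 forms and Si4-C8 breaks. C8-O9 drops to a single bond. Three atoms carry all of these changes: Si4, C8 and O9.

As drawn, from left to right, this step is a 1,2-shift of silicon from carbon to oxygen in an acylsilane.

Now take the reactant, `N#Cc1cccc([C:8](=[O:9])[SiH3:4])c1`, atom by atom. C8 is the carbonyl carbon. It has three neighbours: O9, joined by a double bond; Si4, joined by a single bond; and a carbon of a benzene ring. O9 has C8 as its one neighbour. Si4 carries three hydrogens and C8, and no other group.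

The benzene ring has six members and two substituents, and these stand meta to each other. One ring carbon holds the cyano group. Another holds C8, and one ring carbon bearing hydrogen stands between the two.

Then the product, `N#Cc1cccc([C:8][O:9][SiH3:4])c1`. Si4 is joined to O9 and carries the same three hydrogens. O9 has two neighbours, C8 and Si4. C8 also has two neighbours, the same ring carbon and O9, and it carries no hydrogen: it is drawn as a carbene carbon. Neither drawn structure has a formal charge. The ring and its cyano group appear alike on both sides, and none of their bonds forms or breaks.

Count the neighbours across the arrow and the step is easy to follow. C8 goes from three to two, and O9 goes from one to two. Si4 has four neighbours on both sides: three hydrogens and one other atom, C8 on the left and O9 on the right. The silicon, with its hydrogens, passes from one end of the carbon-oxygen bond to the other, and C8 and O9 are bonded on both sides of the arrow.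

Energies are electronic, at B3LYP-D3(BJ)/def2-SVP in the gas phase, counted from the minimum at the reactant end of the path; how far a bond has come means the share made of its change in Wiberg bond order between the path's two ends. The step has a barrier of 35.8 kcal/mol and a reaction energy of +32.7 kcal/mol. At the saddle point Si4-O9 measures 1.83 Å (bond order 0.44) and Si4-C8 measures 2.05 Å (bond order 0.49). 56%: so far, on the mean, the two forming and breaking bonds have come at the saddle point; over 50 steps of the class, computed alike, the median is 56%, and the middle eight tenths run from 50% to 62%: this step lies inside that span. Halved at the median of their reaction energies, +32.5 kcal/mol, these steps show a median of 51% at the saddle points of the less uphill half and of 58% in the other half: in this class the bonds have come less far at the saddle points of the less uphill steps; this step is of the more uphill half. Three classes computed alike, in the order of their median reaction energies, each with that median and with the median of how far the bonds have come at its saddle points: an oxidation of a sulfide or thiophene at sulfur by a peracid, 78 steps: -41.9 kcal/mol, 26%; a 1,3-dipolar cycloaddition of a nitrile oxide to an imine, 35 steps: -33.2 kcal/mol, 24%; this step's class, 50 steps: +32.5 kcal/mol, 56%. On a next step of this step's class allow for 6 points to either side of the class's median: eight of ten or more of its steps lie within that; less far the less uphill that next step is. At the more reliable ωB97M-V/def2-TZVP the median reaction energy for the oxidation of a sulfide or thiophene at sulfur by a peracid would be about -52 kcal/mol in place of -41.9 kcal/mol.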